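I start with what forms and what breaks. `[CoH:1]<-1(<-[CH2:5]=[CH:3]1CN1CCN(CC1)c1[nH]nc(N)n1)(<-[C-]#[O+])(<-[P:6](c1ccccc1)(c1ccccc1)c1ccccc1)<-[C-:2]#[O+]>>[Co:1](<-[P:6](c1ccccc1)(c1ccccc1)c1ccccc1)(<-[C-]#[O+])([C@H:3](CN1CCN(c2nc(N)n[nH]2)CC1)[CH3:5])<-[C-:2]#[O+]`. C5-H1 forms, and Co1-H1 and Co1-C5 pass into an agostic contact. Though it is not drawn, at the end H1 and C5 are still held by Co1, an agostic contact. In kind, the step is an insertion of an alkene into a cobalt-hydrogen bond that gives the branched alkyl. C3 and C5 are the alkene carbons, and C5 is the terminal one. C3 carries a methylene group that leads to a piperazine ring, with an aminotriazole at its far end. Now the metal. At the start Co1 bears triphenylphosphine and two carbon monoxide ligands. It also holds H1 and both alkene carbons. At the start the alkene is already lined up with the bond from Co1 to H1. At the start P6 stands opposite H1 on Co1, and at the end it still stands opposite H1. At the finish C3 stays on Co1, and C5 has become a methyl carbon. Now the setup. OrbMol v2 (a neural network potential) yielded both geometries and energies; OrbMol v2 was fitted to ωB97M-V/def2-TZVPD, and a small network taught at this level on like steps corrected energies and geometries alike. All three points were computed with paired spins, as a singlet. One arrangement of the ligands was computed. No other reactive group of the molecule was tried.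

The forecaster was given the structures, the type of step, the method and a remark on the start, but no number. The forecaster read the start as a crowded, electron-rich metal hydride. It reasoned that the strong donation of the bulky phosphine loosened and polarised the bond from Co1 to H1 a little, while the carbonyls kept the metal poor enough in electrons to hold the alkene. It judged that the alkene needed little reorganisation and expected a small barrier, lifted somewhat by the substituent at C3 pressing on the phosphine. It treated the piperazine and the aminotriazole as bystanders, with only a weak inductive pull from the allylic nitrogen. The forecaster reasoned that the product lost the alkene donation but gained a strong bond between metal and carbon, and that a hydrogen of the new methyl group recovered some energy at the vacant site. It expected only mild exothermicity, as a secondary alkyl sat uncomfortably beside a bulky phosphine. It pictured the saddle point as kite-shaped and like the agostic product, with Co1-H1 only modestly stretched and C5-H1 long but well developed.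

Now I turn to what the calculation found. Counting starts at the starting form, with gas-phase electronic energy. The calculation gives a 2.1 kcal/mol barrier. The barrier is that of one initial conformer. For the barrier the guess stood at 9.0 kcal/mol, 6.9 kcal/mol too high. Then I look at the end. The second minimum sits 1.0 kcal/mol below the first. I also note 3.1 kcal/mol for the reverse step. For end minus start the forecast stood at -6.0 kcal/mol, 5.0 kcal/mol too low. One barrier of the step, forward or back, is near the method's error. Electronic energies contain no zero-point energy, and a hydrogen moves in this step.

How far has the hydrogen travelled? Co1-H1 moves from 1.47 Å through 1.49 Å at the top to 1.61 Å. C5-H1 goes from 1.63 Å at the top to 1.24 Å at the finish. For Co1-H1 in the transition structure the guess stood at 1.56 Å, 0.07 Å too long. The forecast of 1.62 Å for C5-H1 in the transition state came out 0.01 Å too short. And what does C5 do on the metal? At the outset Co1-C5 is 2.22 Å, at the top 2.13 Å, at the finish 2.13 Å. I check the alkene carbons too. C3-C5 passes from 1.36 Å at the outset to 1.40 Å at the top and to 1.46 Å at the finish. Co1-C3 is 2.10 Å at the top and 1.99 Å at the finish. The angle C3-Co1-H1 is 88° at the top. Last, I read the other ligands. Co1-P6 is 2.20 Å at the outset, 2.17 Å at the top and 2.14 Å at the finish. At the outset Co1-C2 is 1.77 Å, at the top 1.79 Å, at the finish 1.82 Å. The calculation did not choose which carbon ends on cobalt; the drawing set it.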